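In `C=[CH2:3].C[N:5](C)[C:2]#N>>C[NH:5]C.C=[CH:3][C:2]#N`, the carbon C3 of ethylene carries two hydrogens, one of them named H3, and a double bond to the methylene end, while in dimethylcyanamide the amino nitrogen N5 carries two methyl groups and the nitrile carbon C2, which is triply bonded to the terminal nitrogen. A class here gathers steps in which the same bonds change; in this step a carbon-carbon bond forms, a hydrogen-nitrogen bond forms, a carbon-hydrogen bond breaks and a carbon-nitrogen bond breaks; its fellow members are steps that start from two molecules, from a public data set, recomputed here. For the class it counts which bonds change and which of them share an atom, nothing else in the molecules; no member has more than 10 non-hydrogen atoms. Ethylene, `C=[CH2:3]`, has four carbon-hydrogen bonds, and one of them, C3-H3, breaks. Dimethylcyanamide, `C[N:5](C)[C:2]#N`, has one bond between its amino nitrogen and its cyano group, N5-C2, and that bond breaks as well. At the saddle point the reacting atoms form a ring of four atoms, in the order C3, C2, N5, H3, and each edge of that ring is one of the four bonds that change. The products are defined by two new bonds: the new bond C2-C3 gives acrylonitrile, `C=[CH:3][C:2]#N`, in which C3 bears the cyano group in place of H3, and the new bond N5-H3 gives dimethylamine, `C[NH:5]C`, in which N5 bears the former H3 in place of the cyano group. Measured from the separated molecules, the two barriers share one level, B3LYP-D3(BJ)/def2-SVP, which also gave geometries and harmonic frequencies; each gas counts as ideal, 1 atm, 298.15 K; in this class two molecules meet at the saddle point. To the electronic barrier are added the changes in zero-point energy and thermal enthalpy and the entropy term, which is minus the temperature times the change in entropy. A correction of +8.8 kcal/mol leads from this step's barrier of 73.0 kcal/mol in electronic energy to 81.8 kcal/mol in free energy. By itself the entropy term is +11.6 kcal/mol: two molecules that moved freely are one unit at the saddle point, and that motion is now vibration. 130 steps counted for the class: a median correction of +9.7 kcal/mol, four in five between +8.3 kcal/mol and +11.2 kcal/mol; this step's correction lies inside that range. The rule to carry over: electronic barrier plus 9.7 kcal/mol gives the barrier in free energy, within 1.5 kcal/mol for at least four in five counted steps. 73.0 kcal/mol plus 9.7 kcal/mol makes 82.7 kcal/mol; computed: 81.8 kcal/mol; the gap, 0.9 kcal/mol, lies inside the margin. On the same geometries the more reliable ωB97M-V/def2-TZVP gives this step an electronic barrier of 80.6 kcal/mol.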